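`C[B:3](C)[O:8][C:4](C1CC1)=[CH2:9].[CH2:6]=[O:1]>>C[B:3](C)[O:1][CH2:6][CH2:9][C:4](C1CC1)=[O:8]`

`C[B:3](C)[O:8][C:4](C1CC1)=[CH2:9].C[CH:6]=[O:1]>>C[B:3](C)[O:1][C@H:6](C)[CH2:9][C:4](C1CC1)=[O:8]`

Taken from left to right as drawn, each of the two reactions is an aldol addition of a boron enolate to an aldehyde over a ring of six in which boron passes from the enolate's oxygen to the aldehyde's.

The single change between the two reactions lies at C6: the hydrogen member has a hydrogen atom there where the methyl member has a methyl group. On the left-hand side, each member holds two molecules. One is the same boron enolate: C4 carries a cyclopropyl group, a double bond to the methylene carbon C9, and O8, and O8 is bonded to B3, which bears two methyl groups. The other is the aldehyde, with a double bond between C6 and O1: formaldehyde in the hydrogen member, acetaldehyde in the methyl member. On the right-hand side, each member holds one molecule, a ketone at C4 with C9, C6, O1 and B3 bonded in a chain from C4. Two bonds are new, C9-C6 and B3-O1, and one is gone, O8-B3. C4-O8 rises to a double bond, C9-C4 drops to a single bond, and O1-C6 drops to a single bond. The changed group sits on C6 on both sides, an atom whose bonds change, next to O1 on the left-hand side and next to both O1 and C9 on the right-hand side.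

Structures are not part of the comparison: reactants and products are the gas-phase ones in both media; lower means more negative or less positive, and a lower member is named only where the two differ by more than 1.0 kcal/mol; for both members the reaction energy is taken between the separate, relaxed molecules of the two sides, right-hand side less left-hand side; neither the kind of energy nor the level changes: each number is an electronic reaction energy at B3LYP-D3(BJ)/def2-SVP.

In the gas phase the hydrogen member shows a reaction energy of -38.7 kcal/mol, the methyl member one of -33.1 kcal/mol; the hydrogen member's reaction energy is the lower of the two, by 5.6 kcal/mol.

Taken in a conductor-like polarizable continuum model of toluene, the reaction energy is -38.3 kcal/mol in the hydrogen member's case and -32.4 kcal/mol in the methyl member's; the hydrogen member's reaction energy is the lower of the two, by 5.9 kcal/mol.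

On paper, the methyl member's reaction forwards and the hydrogen member's backwards add up to an exchange, whose energy is the methyl member's reaction energy less the hydrogen member's.

Putting the conductor-like model of toluene in place of the gas phase shifts the hydrogen member's reaction energy by +0.4 kcal/mol and the methyl member's by +0.7 kcal/mol; the difference was +5.6 kcal/mol and becomes +5.9 kcal/mol: a change of 0.3 kcal/mol.

The count for this class covers 43 pairs built from 38 reactions: a reaction energy shifts by 0.5 kcal/mol in the median, a difference by 0.2 kcal/mol (sizes only); eight in ten differences change by 0.6 kcal/mol at most; for the 29 pairs that can be ranked in the gas phase, the ranking in the conductor-like model of toluene is the same in 27, reversed in none and too close to call in 2; the pairs counted for the class include this pair.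

If a pair is a new one of this class, the difference in the gas phase serves as the estimate in the conductor-like model of toluene, to within 0.6 kcal/mol eight times out of ten; the ranking is kept in 27 of 29 ranked pairs; a difference changes by 0.2 kcal/mol in the median, a reaction energy on its own shifts by 0.5 kcal/mol: at least twice as much; what is measured is the change of medium, not the error of the continuum model.

For this pair the rule is off by 0.3 kcal/mol, a miss within the 0.6 kcal/mol that covers eight pairs in ten; the hydrogen member stays the lower member, in the gas phase and in the conductor-like model of toluene.

How often such an estimate holds was counted on some computed cases of the class; for further cases it may hold less often.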